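The forecaster could see the two drawn structures, the list of bonds that change, and the method that was to be applied; no energy, length or bond order was available to it. For the naming, partner A is `[CH:4]#[N+:6][CH2-:1]`, which bears C1, C4 and N6, and partner B is `CC(=O)O[CH:5]=[C:2](C)C`, which bears C2 and C5. The whole labelled reaction is `[CH:4]#[N+:6][CH2-:1].CC(=O)O[CH:5]=[C:2](C)C>>CC(=O)O[C@H:5]1[CH:4]=[N:6][CH2:1][C:2]1(C)C`. Partner A is drawn as a chain of three heavy atoms, with the formally negative methylene carbon C1 at one end, the formally positive nitrogen N6 in the middle and C4 at the other end. Partner B is drawn with a carbon-carbon double bond whose carbon C5 carries the acetoxy oxygen and whose carbon C2 carries two methyl groups. In the product `CC(=O)O[C@H:5]1[CH:4]=[N:6][CH2:1][C:2]1(C)C` a five-membered ring has closed. C4-C5 forms, and C1-C2 forms as well.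

The forecaster reasoned that C1 would be the nucleophilic end of partner A and that C4 would be its electrophilic end, which is probably mistaken: in a simple nitrile ylide the nucleophilic end is usually the nitrile carbon, here C4. It thought that the acetoxy oxygen would push electron density toward C2, and that C5 would be left as the poorer carbon of the double bond. To the forecaster the pairing of C4 with C5 was the matched one (a mistake in its reasoning, since its own assignments would make this a mismatch of two electron-poor carbons), so this contact was expected to be the shorter of the two at the transition state. On the same reasoning, the forecaster judged the junction of C1 with C2 to be electronically less favourable, and it thought that the two methyl groups on C2 would get in the way. That contact was therefore expected to stay the longer one. For the barrier, the forecaster argued that partner A should be a reactive species, but it thought that partner B would lack strong activation and that the methyl groups would add to the cost of the second bond. The forecaster assumed that the complex of the two partners would lie somewhat below the separated molecules, and the barrier was guessed from that complex. The forecaster pictured one bond as substantially formed and the other as still long, so the transition state was expected to be central.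

The geometry of the saddle point comes first. The optimised structure has C4-C5 at 2.38 Å at the transition state. On this contact, the forecast of 2.15 Å for C4-C5 is 0.23 Å shorter than the calculated value. The second contact appears as C1-C2 at 2.44 Å. The forecast of 2.55 Å for C1-C2 is 0.11 Å longer than the calculated value and counts as a hit. At the far end of the path the ring bonds are found as C4-C5 at 1.52 Å at the product end of the path and C1-C2 at 1.56 Å.

How far the bonding has changed at the saddle point is a matter of bond orders and charges, and here the charges are IAO charges and the bond orders are of Wiberg's kind, in the IAO basis, at B3LYP-D3(BJ)/def2-SVP. The two new contacts can be set side by side: the bond order of C4-C5 at the transition state, 0.26, and that of C1-C2, 0.25, are about the same. The bonds that give up order are described by C5-C2 with a bond order of 1.57 at the transition state and N6-C1 with a bond order of 1.43, along with C4-N6, which goes from a triple to a double bond in the drawing. N6-C1 is drawn as a single bond on both sides, but its computed order falls because it has partial double-bond character in partner A and loses this as the ring closes. As a measure of progress, the two forming bonds have made 26% of their change in bond order on average. Where the saddle point lies along the path is the next question: the blind forecast that the transition state would be central does not hold: the transition state is early. Regarding the flow of charge between the two molecules, partner A has given up 0.08 e of charge at the transition state.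

The energies remain, and for them the level is ωB97M-V/def2-TZVP//B3LYP-D3(BJ)/def2-SVP in the gas phase and the energies are given in electronic energy, unless something else is named; a barrier is counted from the complex of the two partners. The ring closure comes with a reaction energy in electronic energy between the minima at the two ends of the path at ωB97M-V/def2-TZVP//B3LYP-D3(BJ)/def2-SVP in the gas phase that comes to -68.6 kcal/mol. The calculation finds a 16.5 kcal/mol barrier in electronic energy above the complex of the two partners at ωB97M-V/def2-TZVP//B3LYP-D3(BJ)/def2-SVP in the gas phase. Against this number, the blind forecast of 14.0 kcal/mol for the barrier in electronic energy above the complex of the two partners at ωB97M-V/def2-TZVP//B3LYP-D3(BJ)/def2-SVP in the gas phase lies 2.5 kcal/mol under the calculated value.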